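What is the barrier of the step `O=[S:8]1(=O)[CH2:4][CH:5]=[C:3](c2cccc(C(F)(F)F)c2)[CH2:9]1>>O=[S:8]=O.FC(F)(F)c1cccc([C:3]([CH:5]=[CH2:4])=[CH2:9])c1`, how long are its two breaking bonds at the transition state, and what kind of transition state is it?

The forecaster thought of one molecule falling apart into two in a single fragmentation, with both carbon-sulfur bonds stretching at once. The reactant holds a five-membered ring with two oxygen atoms on its sulfur. C5 and C3 share the ring double bond, and C3 carries the aryl group, whose trifluoromethyl group stands meta. C4-S8 and C9-S8 break, C5-C3 drops to a single bond, and C4-C5 and C3-C9 rise to double bonds. As drawn, from left to right, this step is a cheletropic loss of sulfur dioxide from a 3-sulfolene to a diene.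

With the aryl group on C3 alone, the two carbon-sulfur bonds should differ. The forecaster mistakenly reasoned that radical or allylic character at C9 should be better stabilised next to the aryl-bearing carbon, when it is such character at C4 that can spread into the aryl group, and concluded that C9-S8 should be somewhat longer at the transition state than C4-S8. The difference should be mild, since the concerted path should keep both bonds stretching together. The aryl group should conjugate with the developing diene and lower the barrier a little, since part of the diene should already exist at the transition state. The trifluoromethyl group should matter only slightly, because it would stand remote from the reacting bonds. The forecaster judged the barrier from how readily reactions of this sort should go on heating. The forecaster pictured a central transition state, with the new diene largely developed and the gain from fragmentation still to come.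

Now the calculation, beginning with the saddle point itself. The transition state carries a single imaginary frequency of 298i cm-1. Of the stretching of the two breaking bonds in the imaginary mode, C4-S8 makes up 52%.

The ring bond on the side of C5 shows C4-S8 measuring 1.84 Å at the reactant end of the path and then C4-S8 measuring 2.42 Å at the transition state. The forecast of 2.32 Å for C4-S8 was 0.10 Å too short, which counts as a hit. The ring bond on the side of the aryl-bearing C3 shows C9-S8 measuring 1.84 Å at the reactant end of the path and then C9-S8 measuring 2.18 Å at the transition state. The forecast of 2.42 Å for C9-S8 was 0.24 Å too long. The guess that C9-S8 would be longer than C4-S8 at the transition state does not hold.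

Lengths alone leave open how much of each bond remains, and the electron count between the atoms comes next. By bond order is meant the Wiberg bond order in the IAO basis, by charge the IAO charge, at B3LYP-D3(BJ)/def2-SVP. The bond order of C9-S8 at the transition state, 0.43, is larger than that of C4-S8, 0.29. The carbon skeleton of the ring carries a C4-C5 bond order of 1.44 at the transition state, a C3-C9 bond order of 1.29 and a C5-C3 bond order of 1.43. C4-S8 has made 61% of its change in bond order. C9-S8 has made 45% of its change in bond order. The two breaking bonds have made 53% of their change in bond order on average. The blind forecast that the transition state would be central holds: this is a central transition state.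

The charges on the three atoms of the breaking bonds come next. S8 starts with a charge of 1.92 e on S8 at the reactant end of the path and arrives at a charge of 1.53 e on S8 at the transition state. For the methylene carbon beside C5, the calculation has a charge of -0.44 e on C4 at the reactant end of the path and a charge of -0.30 e on C4 at the transition state. For the methylene carbon beside C3, it has a charge of -0.45 e on C9 at the reactant end of the path and a charge of -0.35 e on C9 at the transition state.

The energies remain. Energies are given in free energy (harmonic, 1 M) at ωB97M-V/def2-TZVP//B3LYP-D3(BJ)/def2-SVP in the gas phase, unless something else is named, and a barrier is counted from the minimum at the reactant end of the path. The balance of the whole step is an 8.3 kcal/mol reaction energy in free energy (harmonic, 1 M) between the minima at the two ends of the path at ωB97M-V/def2-TZVP//B3LYP-D3(BJ)/def2-SVP in the gas phase. Two continuum media come next. Going from the gas phase to the SMD (solvation model based on density) continuum model of toluene at B3LYP-D3(BJ)/def2-SVP, in electronic energy, raises the barrier, counted from the reactant at its lowest located minimum, by 1.1 kcal/mol. Going from the gas phase to the SMD (solvation model based on density) continuum model of acetonitrile at B3LYP-D3(BJ)/def2-SVP, in electronic energy, raises the barrier, counted from the reactant at its lowest located minimum, by 2.0 kcal/mol. Now the barrier itself, level by level. The barrier in free energy (harmonic, 1 M) above the minimum at the reactant end of the path in the gas phase, always with the saddle point and the minima on both sides as optimised at B3LYP-D3(BJ)/def2-SVP, comes to 17.5 kcal/mol at B3LYP-D3(BJ)/def2-SVP, 20.3 kcal/mol at B3LYP/6-31G(d), 26.6 kcal/mol at ωB97X-D/6-311+G(d,p), 31.2 kcal/mol at ωB97X-D/def2-TZVP and 30.9 kcal/mol at ωB97M-V/def2-TZVP. The blind forecast of 32.0 kcal/mol for the barrier in free energy (harmonic, 1 M) above the minimum at the reactant end of the path at ωB97M-V/def2-TZVP//B3LYP-D3(BJ)/def2-SVP in the gas phase was 1.1 kcal/mol too high, which counts as a hit.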